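Read as drawn, `[CH:8]#[N+:5][O-:6].C/[N:3]=[CH:2]/CC(F)(F)F>>C[N:3]1[CH:8]=[N:5][O:6][C@@H:2]1CC(F)(F)F` places a methyl group on N3 of the imine, and a hydrogen and a methylene group on C2, with a trifluoromethyl group carried on that methylene group. The step drawn here, read from left to right, is a 1,3-dipolar cycloaddition of a nitrile oxide to an imine.

The nitrile oxide bears a single hydrogen on C8 and no other substituent. Its three heavy atoms form a chain, with a triple bond between C8 and N5, a formal positive charge on N5 and a formal negative charge on O6. The imine is neutral and is drawn with the E configuration about its N3-C2 double bond. Its trifluoromethyl group stands one carbon away from C2, so none of the fluorine atoms sits on a reacting atom.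

Two bonds form: C8-N3 joins the carbon of the nitrile oxide to the imine nitrogen, and O6-C2 joins the oxygen of the nitrile oxide to the imine carbon. C8-N5 drops to a double bond, and N3-C2 drops to a single bond. At the saddle point, the reacting atoms C8, N5, O6, C2 and N3 form a ring of five atoms.

The product holds a five-membered ring closed by the new bonds, with the formal charges on N5 and O6 gone. N3 now bears three single bonds, to its methyl group, C8 and C2. C2 is now a stereocentre, bearing O6, N3, its hydrogen and the side chain, and it is drawn in one configuration.

Counted from the separated molecules: electronic energies, gas phase, geometries from B3LYP-D3(BJ)/def2-SVP throughout. At M06-2X/def2-TZVP this step's barrier is 14.9 kcal/mol, at ωB97M-V/def2-TZVP 13.1 kcal/mol: a move by -1.8 kcal/mol. The 57 steps of its class computed alike show -2.5 kcal/mol in the median for that change, eight of ten between -3.3 kcal/mol and -1.6 kcal/mol: this step lies inside that span. What to allow for on a next step of this class computed alike: 0.9 kcal/mol around the barrier at M06-2X/def2-TZVP with the class's median added, as in eight of ten or more of these steps. For this step too the sum came within the allowance: 12.4 kcal/mol, 0.7 kcal/mol from its barrier at ωB97M-V/def2-TZVP; with nothing added the two barriers lie 1.8 kcal/mol apart; this step is one of the 57 steps counted.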